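How high is the barrier for this azide and this alkyne, and where do I start counting it?

Start with the groups in `CS(=O)(=O)[N:8]=[N+:4]=[N-:7].CCOC[C:6]#[CH:9]>>CCOC[c:6]1[n:7][n:4][n:8](S(C)(=O)=O)[cH:9]1`. A sulfonyl group sits on N8 of the azide chain, and N7 stands at the free end of that chain. On the alkyne, C6 carries the ethoxymethyl group and C9 carries a hydrogen. Two bonds form, N8-C9 and N7-C6. The drawn product holds a five-membered ring. The step drawn here, read from left to right, is a 1,3-dipolar cycloaddition of an azide to an alkyne.

Before we turn to any calculation, look at what a forecaster made of these structures. The forecaster thought the sulfonyl group would make this azide more reactive than an alkyl azide. The forecaster judged the alkyne an ordinary unactivated triple bond. It reasoned that the sulfonyl group should bring the barrier somewhat below that of an alkyl azide. The forecaster expected an exothermic step with two pi bonds traded for two sigma bonds.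

Now for the energies: what follows is electronic energy at ωB97M-V/def2-TZVP on geometries from B3LYP-D3(BJ)/def2-SVP in the gas phase, with each barrier counted from the separated molecules, wherever nothing else is named. The saddle point carries a barrier of 18.4 kcal/mol above the separated molecules, in electronic energy at ωB97M-V/def2-TZVP//B3LYP-D3(BJ)/def2-SVP in the gas phase. On the height of this climb, the blind forecast of 21.0 kcal/mol for the barrier in electronic energy above the separated molecules at ωB97M-V/def2-TZVP//B3LYP-D3(BJ)/def2-SVP in the gas phase came out 2.6 kcal/mol too high.

You asked where the count starts, and there is a second zero to consider: the minimum in which the two partners sit together as a complex. From that minimum the calculation shows a barrier of 22.6 kcal/mol above the complex of the two partners, in electronic energy at ωB97M-V/def2-TZVP//B3LYP-D3(BJ)/def2-SVP in the gas phase. Both figures describe one and the same saddle point. The two zeros can also be set side by side on the level that supplied the geometries. Counted from the complex of the two partners the barrier in electronic energy at B3LYP-D3(BJ)/def2-SVP in the gas phase is 7.1 kcal/mol higher than counted from the separated molecules. The depth of the complex is no sharp number here: in a double-zeta basis close partners borrow each other's basis functions, and that lowers both the complex and the transition state by a few kcal/mol against the separated molecules.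

Next, hold the structures still and change only the method. Keeping the structures of the saddle point and of the minima on both sides as B3LYP-D3(BJ)/def2-SVP gave them, the barrier in electronic energy above the separated molecules in the gas phase is 12.4 kcal/mol at B3LYP-D3(BJ)/def2-SVP, 16.9 kcal/mol at B3LYP/6-31G(d), 17.8 kcal/mol at ωB97X-D/6-311+G(d,p) and 18.4 kcal/mol at ωB97M-V/def2-TZVP. Taken one at a time, in electronic energy in the gas phase, the change from B3LYP-D3(BJ)/def2-SVP to B3LYP/6-31G(d)//B3LYP-D3(BJ)/def2-SVP raises the barrier, counted from the separated molecules, by 4.5 kcal/mol. Likewise, in electronic energy in the gas phase, the change from B3LYP-D3(BJ)/def2-SVP to ωB97X-D/6-311+G(d,p)//B3LYP-D3(BJ)/def2-SVP raises the barrier, counted from the separated molecules, by 5.4 kcal/mol.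

One last comparison remains. For acetonitrile, at B3LYP-D3(BJ)/def2-SVP, in electronic energy, a conductor-like polarizable continuum model of acetonitrile in place of the gas phase raises the barrier, counted from the separated molecules, by 2.7 kcal/mol, and at B3LYP-D3(BJ)/def2-SVP, in electronic energy, the SMD (solvation model based on density) continuum model of acetonitrile in place of the gas phase raises the barrier, counted from the separated molecules, by 1.4 kcal/mol. For toluene, at B3LYP-D3(BJ)/def2-SVP, in electronic energy, a conductor-like polarizable continuum model of toluene in place of the gas phase raises the barrier, counted from the separated molecules, by 1.5 kcal/mol, and at B3LYP-D3(BJ)/def2-SVP, in electronic energy, the SMD (solvation model based on density) continuum model of toluene in place of the gas phase moves the barrier, counted from the separated molecules, by 0.1 kcal/mol: the two values count as about the same.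

That leaves the place where the step leads, the ring itself. The path ends with a -63.3 kcal/mol reaction energy between the minima at the two ends of the path, in electronic energy at ωB97M-V/def2-TZVP//B3LYP-D3(BJ)/def2-SVP in the gas phase. The calculation also holds a -67.5 kcal/mol reaction energy between the separate, relaxed molecules of the two sides, in electronic energy at ωB97M-V/def2-TZVP//B3LYP-D3(BJ)/def2-SVP in the gas phase. The blind forecast of -55.0 kcal/mol for the reaction energy in electronic energy between the separate, relaxed molecules of the two sides at ωB97M-V/def2-TZVP//B3LYP-D3(BJ)/def2-SVP in the gas phase came out 12.5 kcal/mol too high.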